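Here is the step on the board: `CC(=O)[C@@H:8]([CH2:7]c1ccccc1)[O:5][CH:9]=[O:4]>>CC(=O)/[CH:8]=[CH:7]\c1ccccc1.[O:5]=[CH:9][OH:4]`. The forecaster pictured O4 reaching back over the chain to pull H7 off C7. It reasoned that C8-O5 would stretch and let go in the same motion, and that a new double bond would grow between C7 and C8.

Before we follow that thought any further, let us read the drawing ourselves. C7 carries the phenyl ring and H7. C8 carries the acetyl group and O5. O5 is joined to C9, and C9 carries O4 as its carbonyl oxygen. As drawn, H7-O4 forms, while H7-C7 and C8-O5 break. C7-C8 and O5-C9 rise to double bonds, C9-O4 drops to a single bond, and formic acid leaves. The reacting atoms form a ring of six atoms: H7, C7, C8, O5, C9 and O4. The step drawn here, read from left to right, is an ester pyrolysis (syn elimination of an acid from a carboxylic or carbonic ester).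

Back to the forecaster and its reasoning. It reasoned that benzylic C7 would spread the developing partial charge and radical-like character into the phenyl ring. It expected this to make H7 easier to move than in a simple alkyl ester. The forecaster expected the neighbouring ketone carbonyl to discourage cation-like character at C8 during the lengthening of the carbon-oxygen bond. It concluded that the transition state should be central. The forecaster expected H7 to sit roughly midway between C7 and O4. It expected H7-C7 to end up the longer of the two at the transition state.

For the height of the climb, the forecaster reasoned from the bonds being lost. It thought that a strong carbon-hydrogen bond and a carbon-oxygen bond would both break with only partial compensation at the transition state. It expected the benzylic activation and the conjugation of the product alkene to bring the barrier down somewhat. It expected the ordered cyclic arrangement to add an entropic cost in free energy.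

Now we turn to the calculation. What follows is free energy (harmonic, 1 atm) at ωB97M-V/def2-TZVP on geometries from B3LYP-D3(BJ)/def2-SVP in the gas phase wherever nothing else is named, with each barrier counted from the minimum at the reactant end of the path. How high is the climb? The calculation gives a barrier in free energy (harmonic, 1 atm) above the minimum at the reactant end of the path at ωB97M-V/def2-TZVP//B3LYP-D3(BJ)/def2-SVP in the gas phase that comes to 50.1 kcal/mol. The blind forecast of 38.0 kcal/mol for the barrier in free energy (harmonic, 1 atm) above the minimum at the reactant end of the path at ωB97M-V/def2-TZVP//B3LYP-D3(BJ)/def2-SVP in the gas phase came out 12.1 kcal/mol too low. For the step as a whole we can write down a reaction energy of 5.9 kcal/mol in free energy (harmonic, 1 atm) between the minima at the two ends of the path at ωB97M-V/def2-TZVP//B3LYP-D3(BJ)/def2-SVP in the gas phase.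

What kind of path are we on? The path runs in one stage, and its saddle point carries a single imaginary frequency of 1163i cm-1. Let us look at that vibration itself. Of the stretching of the three forming and breaking bonds in the imaginary mode, H7-O4 makes up 52%. Of the stretching of the three forming and breaking bonds in the imaginary mode, H7-C7 makes up 46%. Of the stretching of the three forming and breaking bonds in the imaginary mode, C8-O5 makes up 2%.

Now we follow the hydrogen along the path. We begin with H7-C7 at 1.10 Å at the reactant end of the path. The optimised saddle point has H7-C7 at 1.28 Å at the transition state. The forecast of 1.38 Å for H7-C7 came out 0.10 Å too long, which counts as a hit. On the other side of H7, the formic acid holds H7-O4 at 0.98 Å at the product end of the path. At the saddle point we find H7-O4 at 1.37 Å at the transition state. The forecast of 1.24 Å for H7-O4 came out 0.13 Å too short. The guess that H7-C7 would be longer than H7-O4 at the transition state did not hold. The carbon-oxygen bond goes from C8-O5 at 1.43 Å at the reactant end of the path to C8-O5 at 2.06 Å at the transition state.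

Lengths alone leave us wanting a second measure. Charges are IAO charges and bond orders are Wiberg bond orders in the IAO basis, at B3LYP-D3(BJ)/def2-SVP. At the saddle point we write up a bond order of 0.32 for H7-O4 at the transition state, a bond order of 0.50 for H7-C7 and a bond order of 0.33 for C8-O5. The bond order of C8-O5 at the transition state, 0.33, is smaller than that of H7-C7, 0.50. The heavy-atom bonds of the ring carry a bond order of 1.33 for C7-C8 at the transition state, a bond order of 1.46 for O5-C9 and a bond order of 1.47 for C9-O4. Two atoms deserve a look beside their starting values. O5 shows a charge of -0.31 e on O5 at the reactant end of the path and a charge of -0.47 e on O5 at the transition state. H7 shows a charge of 0.15 e on H7 at the reactant end of the path and a charge of 0.27 e on H7 at the transition state.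

How far has each bond come? Take the new bond to hydrogen: H7-O4 has made 39% of its change in bond order. H7-C7 has made 47% of its change in bond order, and C8-O5 has made 64% of its change in bond order. At the transition state, H7-O4 is less advanced than C8-O5. Now the whole set: the three forming and breaking bonds have made 50% of their change in bond order on average at the transition state. The blind forecast that the transition state would be central holds: this is a central transition state.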